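`CC(=O)c1ccc(C[S:8][O:6][CH2:3][C:4]#[CH:1])cc1`

Which bonds change when this sulfenate rearranges, and what barrier does the step have?

The bond to make is C1-S8 and the bond to break is C3-O6, in the reaction `CC(=O)c1ccc(C[S:8][O:6][CH2:3][C:4]#[CH:1])cc1>>CC(=O)c1ccc(C[S@@:8]([CH:1]=[C:4]=[CH2:3])=[O:6])cc1`. As drawn, from left to right, this step is a [2,3]-sigmatropic rearrangement of a propargylic sulfenate to an allenyl sulfoxide.

Start with the reactant. Its benzene ring carries two groups in para positions: an acetyl group, and a methylene carbon that joins the ring to S8. S8 is a divalent sulfur with two single bonds, one to that benzylic methylene carbon and one to O6. O6 is singly bonded to C3, a methylene carbon bearing two hydrogens. C3 is joined to C4, and C4 is joined by a triple bond to C1, the terminal alkyne carbon, which bears one hydrogen. The two atoms that meet, C1 and S8, stand at the two ends of the chain S8, O6, C3, C4, C1. At the saddle point these reacting atoms form a ring of five atoms.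

In the product C1-S8 is new, and S8 now bears the benzylic carbon, C1 and O6, with O6-S8 drawn as a double bond and one configuration drawn at sulfur. C4-C3 rises to a double bond, and C1-C4 is drawn as a double bond in place of the triple bond, which gives an allene: C1 bears one hydrogen and the sulfur, C4 bears no hydrogen, and C3 is a methylene end bearing two hydrogens.

The two barriers are taken from the reactant at its lowest located minimum; one level serves throughout, B3LYP-D3(BJ)/def2-SVP in the gas phase, for geometries and harmonic frequencies too; in this class one molecule passes through the saddle point. Vibrations keep half a quantum each even at absolute zero: the zero-point energy; its change on the way to the saddle point goes into the barrier. With zero-point energy the barrier of this step reads 19.9 kcal/mol, in electronic energy 21.5 kcal/mol: they differ by the correction, -1.6 kcal/mol. Over 72 counted steps of the class: a median correction of -1.5 kcal/mol, -1.8 kcal/mol to -1.3 kcal/mol for four in five; this step's correction lies inside that range. On a further step of the class take 1.5 kcal/mol off the electronic barrier and keep a margin of 0.3 kcal/mol: that held in at least four of five counted steps. The rule's answer for this step is 20.0 kcal/mol, the calculated barrier 19.9 kcal/mol; they part by 0.1 kcal/mol: inside the margin.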